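`CC(=O)c1ccc([C@:8]2(C)[CH2:2][CH:7]=[N:4]2)cc1>>CC(=O)c1ccc(/[C:8](C)=[N:4]\[CH:7]=[CH2:2])cc1`

`Cc1ccc([C@@:8]2(C)[CH2:2][CH:7]=[N:4]2)cc1>>Cc1ccc(/[C:8](C)=[N:4]\[CH:7]=[CH2:2])cc1`

One class holds both reactions shown: taken from left to right as drawn, either one is a four-electron ring opening of a 1-azetine.

The 4-acetylphenyl member and the 4-methylphenyl member share one reacting core. On the left-hand side of each stands a four-membered ring of three carbons and one nitrogen. Its atoms, in ring order, are C8, C2, C7 and N4: C8 carries a methyl group and an aryl group, C2 is a methylene carbon, and C7 carries one hydrogen and is double-bonded to N4. On the right-hand side of each stands an open chain, with C2 as a methylene end, bonded in turn to C7, N4 and C8. Between the two sides, C2-C8 breaks, C2-C7 rises to a double bond, N4-C8 rises to a double bond, and C7-N4 drops to a single bond. The one group changed is the aryl group on C8: 4-acetylphenyl in one member, 4-methylphenyl in the other. On both sides it sits directly on C8, an atom whose bonds change. The acetyl group and the methyl group that distinguish the two members stand further off, at the para position of the benzene ring.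

The four reaction energies are electronic energies, computed at B3LYP-D3(BJ)/def2-SVP; the same structures, those optimised in the gas phase, are used in both media; a difference of 1.0 kcal/mol or less is too close to call; above that, the lower reaction energy is the more negative or less positive one; either member's reaction energy is a difference between the reactant and the product, each at its lowest located minimum: right-hand side less left-hand side. In the gas phase the reaction energy of the 4-acetylphenyl member is -9.1 kcal/mol and that of the 4-methylphenyl member -10.2 kcal/mol; the two differ by 1.1 kcal/mol, with the 4-methylphenyl member the lower. The 4-acetylphenyl member has a reaction energy of -9.0 kcal/mol in a conductor-like polarizable continuum model of toluene, the 4-methylphenyl member one of -10.1 kcal/mol: the 4-methylphenyl member is lower in reaction energy by 1.1 kcal/mol. The difference, the 4-methylphenyl member's reaction energy less the 4-acetylphenyl member's, is what a formal exchange would cost or give: the 4-methylphenyl member's reaction forwards together with the 4-acetylphenyl member's backwards. From the gas phase to the conductor-like model of toluene, +0.1 kcal/mol is the shift of the 4-acetylphenyl member's reaction energy and +0.1 kcal/mol that of the 4-methylphenyl member's: the difference stays at -1.1 kcal/mol, the same to the tenth. For 313 pairs from 264 reactions of the class, the median sizes are 0.5 kcal/mol for the shift of a reaction energy and 0.2 kcal/mol for the change of a difference; in eight pairs out of ten the change stays at 0.5 kcal/mol or less; a lower member can be named in the gas phase in 232 pairs: in the conductor-like model of toluene the same member is lower in 225, the other in none, and the call is too close in 7; that count includes this pair. If a further pair from the class is to be judged, estimate the difference in the conductor-like model of toluene by the one in the gas phase; eight times out of ten the two lie within 0.5 kcal/mol; the lower member stays the lower in 225 of 232 pairs that can be ranked; single reaction energies are shifted at least twice as much, 0.5 kcal/mol against 0.2 kcal/mol in the median; the accuracy of the continuum model is not what these counts test. In this pair the difference is the same to the tenth at both settings, within the rule's 0.5 kcal/mol; the 4-methylphenyl member stays the lower member, in the gas phase and in the conductor-like model of toluene.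

How often such an estimate holds was counted on some computed cases of the class; for further cases it may hold less often.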